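The forecaster saw the two structures, the bonds that change, the level, the medium and what was asked, and it saw no number from the calculation. The step as drawn: `CC(=O)c1ccc(/[CH:7]=[CH:3]/[CH2:5][S:2][C:9]#[N:8])cc1>>CC(=O)c1ccc([C@@H:7]([CH:3]=[CH2:5])[N:8]=[C:9]=[S:2])cc1`. As drawn, from left to right, this step is a [3,3]-sigmatropic rearrangement of an allylic cyanate or thiocyanate to an isocyanate or isothiocyanate.

Reading the left side: S2 sits on the methylene carbon C5, C5 is joined to C3, C3 is doubly bonded to C7, and C7 carries the aryl ring with its acetyl group. On the other side of S2 stands C9, triply bonded to N8. As drawn, S2-C5 breaks and N8-C7 forms. On the right side C5-C3 is the double bond, C3-C7 is a single bond, and C9 has a double bond to N8 and a double bond to S2. Going round S2, C5, C3, C7, N8 and C9 gives the ring of six atoms that the reacting atoms form at the transition state.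

The forecaster reasoned that C7 would give up its conjugation with the ring on becoming a saturated benzylic carbon, and that this loss should add to the barrier. The forecaster argued that partial positive charge on the allyl fragment would spread over the benzylic position and help, and that the acetyl group would drain density from the ring and counteract this. The forecaster concluded that the barrier should end up slightly raised by the lost conjugation.

For the geometry, the forecaster reasoned that the sulfur-carbon bond would be long and soft, so S2-C5 should be stretched well past its normal length. The forecaster expected N8-C7 to be the shorter of the two, since nitrogen should be the smaller atom and the benzylic carbon should accept the incoming nucleophile comfortably. The forecaster judged that breaking and forming should be comparably advanced, which would put the transition state at the centre of the path.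

Now the calculation. Convention for these notes: the level is ωB97M-V/def2-TZVP//B3LYP-D3(BJ)/def2-SVP in the gas phase, the energies are given in electronic energy and a barrier is counted from the minimum at the reactant end of the path, unless something else is named. The ends of the path come first, with a reaction energy that comes to 0.0 kcal/mol in electronic energy between the minima at the two ends of the path at ωB97M-V/def2-TZVP//B3LYP-D3(BJ)/def2-SVP in the gas phase. For the climb itself, one set of structures, the saddle point and the minima on both sides as optimised at B3LYP-D3(BJ)/def2-SVP, gives a barrier in electronic energy above the minimum at the reactant end of the path in the gas phase of 18.4 kcal/mol at B3LYP-D3(BJ)/def2-SVP, 19.9 kcal/mol at B3LYP/6-31G(d), 25.8 kcal/mol at ωB97X-D/def2-SVP, 26.9 kcal/mol at ωB97X-D/def2-TZVP and 26.8 kcal/mol at ωB97M-V/def2-TZVP. The blind forecast of 25.0 kcal/mol for the barrier in electronic energy above the minimum at the reactant end of the path at ωB97M-V/def2-TZVP//B3LYP-D3(BJ)/def2-SVP in the gas phase came out 1.8 kcal/mol too low, which counts as a hit.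

Then the saddle point, bond by bond. The path closes with N8-C7 measuring 1.44 Å at the product end of the path, and the saddle point has N8-C7 measuring 2.11 Å at the transition state. The forecast of 2.30 Å for N8-C7 came out 0.19 Å too long. On the sulfur side, the path opens with S2-C5 measuring 1.88 Å at the reactant end of the path, and the saddle point has S2-C5 measuring 2.82 Å at the transition state. The forecast of 2.55 Å for S2-C5 came out 0.27 Å too short.

For the look of the saddle point, the bond orders are of Wiberg's kind, in the IAO basis and the charges are IAO charges, at B3LYP-D3(BJ)/def2-SVP. The two drawn bonds stand at a bond order of 0.32 for N8-C7 at the transition state and a bond order of 0.20 for S2-C5. Around the ring the same point carries a bond order of 1.57 for C9-S2 and a bond order of 1.66 for C5-C3. Alongside these stand a bond order of 2.35 for N8-C9 and a bond order of 1.29 for C3-C7. The charges on the sulfur side run from 0.22 e on S2 at the reactant end of the path to -0.03 e on S2 at the transition state. On the nitrogen side they run from -0.23 e on N8 at the reactant end of the path to -0.32 e on N8 at the transition state.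

How far has each bond come? N8-C7 has covered 33% of the way to its product bond order, and S2-C5 has covered 78% of the way to its product bond order. Breaking is thus further ahead of forming than the forecaster expected in judging the two comparably advanced. Along the path N8-C7 lags behind S2-C5. Along the path the bonds change in one stage. The calculation scores a synchronicity of 0.59 at the transition state. The two forming and breaking bonds have made 56% of their change in bond order on average at the transition state. The blind forecast that the transition state would be central holds: the transition state is central.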